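How far along its path does the saddle point lie in the step `O=C(C(F)(F)F)[C:5](/[CH:8]=[CH:10]\[CH:7]=[CH2:4])=[C:9]=[O:2]>>O=C(C(F)(F)F)[C:5]1=[CH:8][CH:10]=[CH:7][CH2:4][C:9]1=[O:2]`, and where does that place it among steps of its own class?

One bond has to be made: C9-C4 forms, joining the ketene carbon C9 to the methylene end C4. Three double bonds, C9-C5, C8-C10 and C7-C4, each drop to a single bond, and two single bonds, C5-C8 and C10-C7, each rise to a double bond. As drawn, from left to right, this step is a six-electron ring closure of a dienylketene to a cyclohexa-2,4-dienone.

Let us take the two molecules in turn and read them slowly, just as they are drawn. The reactant `[CH2:4]=[CH:7]/[CH:10]=[CH:8]\[C:5](=[C:9]=[O:2])C(=O)C(F)(F)F` is an open chain. At one end stands the ketene unit, with C5 doubly bonded to C9 and C9 doubly bonded to O2. At the other end stands the methylene carbon C4, doubly bonded to C7. Between them runs the chain C5, C8, C10, C7, and each of C8, C10 and C7 carries one hydrogen. Across the C8-C10 double bond, C5 and C7 are drawn cis.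

The product `[O:2]=[C:9]1[CH2:4][CH:7]=[CH:10][CH:8]=[C:5]1C(=O)C(F)(F)F` is a ring of six atoms: C9, C5, C8, C10, C7 and C4, in that order around it. C9 is now a ring ketone carbon carrying O2. C4 is a methylene group lying between C7 and C9, with its two hydrogens in place. The double bonds of the ring are C5-C8 and C10-C7. Every hydrogen stays on the carbon that bore it in the chain.

Now, what sits on the reacting atoms and beside them? C9 bears O2 and has C5 as its other neighbour, and it carries no hydrogen. C4 bears two hydrogens, and C7 is its one carbon neighbour. C5, right next to C9, carries the one substituent of this step: a trifluoroacetyl group, which is a carbonyl with a trifluoromethyl group on it. That group stays on C5 from reactant to product.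

How far a bond has come means the share that it has made of its change in Wiberg bond order between the path's two ends; energies are electronic, at B3LYP-D3(BJ)/def2-SVP, in the gas phase, counted from the minimum at the reactant end of the path. 7.5 kcal/mol up to the saddle point, -23.7 kcal/mol from end to end of the path. The saddle point has C9-C4 at 2.17 Å (bond order 0.31). There the forming bond has come 31% of its way; in its class, 94 steps computed alike, the median is 28% and eight of ten lie between 25% and 29%: this step lies over the upper end of that span. Up to a reaction energy of -28.2 kcal/mol, their median, these steps make up the more downhill half, with saddle points at a median of 27%; the other half at 28%: in this class the two halves do not part clearly; this step is of the less downhill half. Its class beside two others computed alike, in the order of their median reaction energies; each gives that median and the median of how far the bonds have come at the saddle points: a loss of carbon dioxide from a dioxazolone to an isocyanate (the Lossen type), 65 steps: -46.0 kcal/mol, 45%; this step's class, 94 steps: -28.2 kcal/mol, 28%; a cheletropic loss of carbon monoxide from a cyclic ketone to a diene, 333 steps: +28.4 kcal/mol, 58%.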